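Question: in this step, which groups sit at the reacting atoms, and which bonds change between them? In the reactant `COc1ccccc1[C:5]#[C:2][CH2:9][O:4][S@:7](C)=O`, C5 bears an aryl ring with a methoxy group ortho to C5, C9 is a methylene carbon bearing O4, and S7 bears a methyl group and a doubly bonded oxygen atom besides O4; the product is `COc1ccccc1[C:5](=[C:2]=[CH2:9])[S@@:7](C)(=O)=[O:4]`. The step drawn here, read from left to right, is a [2,3] rearrangement of a propargyl sulfinate to an allenyl sulfone. C5 and C2 are the two alkyne carbons of the reactant, and C2 bears nothing beyond C5 and C9. The atoms C5, C2, C9, O4 and S7 make up an open chain in the reactant, with C5 at one end and S7 at the other. The new bond is C5-S7, between the aryl-bearing alkyne carbon and the sulfur atom. The bond that breaks is C9-O4, between the methylene carbon and the sulfinate oxygen. C2-C9 rises to a double bond, and C2 becomes the middle carbon of the allene, with C5 on one side and the methylene carbon C9 on the other. O4-S7 rises to a double bond, which gives S7 two doubly bonded oxygen atoms in the product, beside the methyl group and C5. C5-C2, a triple bond in the reactant, is a double bond in the product. At the saddle point the reacting atoms form a ring of five atoms. The barriers told here are electronic energies, all at B3LYP-D3(BJ)/def2-SVP; a barrier is counted from the reactant at its lowest located minimum; the geometries are those optimised in the gas phase, and a solvent model enters by single-point energies on them. The barrier of this step is 34.5 kcal/mol in the gas phase, 32.5 kcal/mol in a conductor-like polarizable continuum model of acetonitrile, and the shift is -2.0 kcal/mol. Taking the 79 counted steps of the class together, the same change of medium shifts the barrier by -1.9 kcal/mol in the median, and by -3.1 kcal/mol to -1.3 kcal/mol in eight of ten; this step, itself counted, lies within that span. With a further step of the class in view, take 1.9 kcal/mol off the value in the gas phase, and the result estimates that step's barrier in the conductor-like model of acetonitrile; that estimate has a margin of 1.2 kcal/mol, the span's greatest distance from the median; the margin tells how well the one medium's barrier can stand in for the other's, nothing on the continuum model's accuracy; more than half of the median shift is margin here (1.2 kcal/mol of 1.9 kcal/mol): the direction carries to a further step, the size much less so. Taking this step as the case, 34.5 kcal/mol less 1.9 kcal/mol is 32.6 kcal/mol; in the conductor-like model of acetonitrile the calculation finds 32.5 kcal/mol, a distance of 0.1 kcal/mol, inside the margin; with nothing taken off the gap would be 2.0 kcal/mol.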